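Question: for the step `C[C@H:3]1[CH:1]=[C:8](c2ccc(C#N)cc2)[CH2:7][C:6](=O)[O:5]1>>C/[CH:3]=[CH:1]\[C:8](c1ccc(C#N)cc1)=[CH2:7].O=[C:6]=[O:5]`, which bonds change, how high is the barrier, and in what order do the bonds go?

Answer: the methyl group sits on C3, which is bonded to the ring oxygen O5 and to C1. C1 and C8 share the ring's double bond, and C8 carries a phenyl ring with a cyano group opposite the point of attachment. C7 is a methylene group between C8 and C6, and C6 is the carbonyl carbon of the ester group, linked to O5. The reactant `C[C@H:3]1[CH:1]=[C:8](c2ccc(C#N)cc2)[CH2:7][C:6](=O)[O:5]1` has a six-membered ring as drawn. The step drawn here, read from left to right, is a retro-hetero-Diels-Alder loss of carbon dioxide from a 3,6-dihydro-2-pyranone to a diene. Two bonds break, C7-C6 and C3-O5. C7-C8 rises to a double bond, C1-C3 rises to a double bond, C8-C1 drops to a single bond, and O5-C6 rises to a double bond in carbon dioxide.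

The forecaster reasoned that the cyano-bearing aryl group would stabilise the fragment taking shape at C8 and C7. From this one would expect C7-C6 to stretch first with C3-O5 lagging. The forecaster argued that only carbon dioxide and conjugation would compensate for the bonds lost, and it thought the aryl group would lower the barrier. The forecaster judged that the transition state would be central, with bond breaking advanced and the new double bonds still incomplete. The forecaster expected a path in two stages through a single transition state, first C7-C6 lengthening and then C3-O5 letting go.

Now the path itself. Unless something else is named, an energy here is an electronic energy at B3LYP-D3(BJ)/def2-SVP in the gas phase, and a barrier is counted from the minimum at the reactant end of the path. By bond order is meant the Wiberg bond order in the IAO basis, by charge the IAO charge. The bonds to watch are C7-C6 and C3-O5: 1% into the stretch of the path in which the bonds change, the electronic energy at B3LYP-D3(BJ)/def2-SVP in the gas phase stands at 11.5 kcal/mol above the minimum at the reactant end of the path; C7-C6 is 1.52 Å long (bond order 0.94), C3-O5 is 1.59 Å long (0.84).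

Where does the transition state lie? The transition state comes at 55% of the stretch of the path in which the bonds change. The calculation gives a 43.1 kcal/mol barrier in electronic energy above the minimum at the reactant end of the path at B3LYP-D3(BJ)/def2-SVP in the gas phase. Beside it stands a 49.5 kcal/mol barrier in electronic energy above the minimum at the reactant end of the path at ωB97M-V/def2-TZVP//B3LYP-D3(BJ)/def2-SVP in the gas phase. On the height of the climb, the blind forecast of 38.0 kcal/mol for the barrier in electronic energy above the minimum at the reactant end of the path at B3LYP-D3(BJ)/def2-SVP in the gas phase lies 5.1 kcal/mol under the calculated value. The blind forecast that the transition state would be central holds: judged by how far the bond changes have come, the transition state is central.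

Do C7-C6 and C3-O5 change together or one after the other? At the transition state, C7-C6 is less advanced than C3-O5. C3-O5 reaches half of its change at 40% of the stretch of the path in which the bonds change, and C7-C6 reaches half of its change at 64% of that stretch. The blind forecast that C7-C6 would change before C3-O5 along the path does not hold: along the path C7-C6 lags behind C3-O5. As for the shape of the path, the forecast that the path would run in two stages does not hold: the path has a single stage.

The same two bonds, C7-C6 and C3-O5, come back into view here: 98% into the stretch of the path in which the bonds change, the electronic energy at B3LYP-D3(BJ)/def2-SVP in the gas phase stands at 22.4 kcal/mol above the minimum at the reactant end of the path; C7-C6 is 2.33 Å long (bond order 0.09), C3-O5 is 2.56 Å long (0.01). At 98% of that stretch the path is not yet at its end: the energy there lies 21.8 kcal/mol above the minimum at the product end of the path. The step has a reaction energy in electronic energy between the minima at the two ends of the path at B3LYP-D3(BJ)/def2-SVP in the gas phase that comes to 0.6 kcal/mol.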